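The forecaster saw only the structures, the bonds that change, the level and the medium, and it saw no number of the calculation. No barrier, no distance and no charge lay before it. The step it faced was this one: `C[C@H]1[C@H](C(=O)N(C)C)[C@@H:4]2[C:3](=O)[O:2][C@H:7]1[CH:1]=[CH:9]2>>O=[C:3]=[O:2].C[C@H]1[C@H](C(=O)N(C)C)[CH:4]=[CH:9][CH:1]=[CH:7]1`. As drawn, from left to right, this step is a retro-Diels-Alder loss of carbon dioxide from the bicyclic adduct of a 2-pyrone and an alkene.

The reactant is bicyclic, and its carbocycle has six ring atoms. Within that ring C1 and C9 carry the double bond, while the carbonyl carbon C3 and the ring oxygen O2 form the bridge that ties C4 to C7. C4 is joined to C9 and C3, and C7 is joined to C1 and O2. The dimethylamide group stands on the ring carbon next to C4, and the methyl group stands on the ring carbon next to C7. Two bonds break, C4-C3 and C7-O2, and the bridge leaves as carbon dioxide, in which O2-C3 rises to a double bond. In the remaining ring, C4-C9 and C1-C7 rise to double bonds and C9-C1 drops to a single bond.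

The forecaster reasoned that electrons would move through a cyclic array in a single event. It reasoned that no intermediate would be needed. The forecaster argued that the driving force would come from making a very stable linear product. The forecaster judged that the two breaking bonds would be unequal. It thought that the carbon-carbon bond at C4 would be the stronger one, with its breaking assisted by the neighbouring amide-bearing carbon and by C3 becoming a linear carbon of the product. The forecaster thought that the carbon-oxygen bond at C7 would be the weaker and polar one. At the transition state it expected the carbon-carbon bond to be stretched further than the carbon-oxygen bond, and it expected a moderately asynchronous geometry. The forecaster assumed that the methyl and amide substituents would neither conjugate strongly with the forming diene nor stabilise the breaking bonds much. It reasoned that their effect on the barrier should be small. The forecaster guessed a single figure for the enthalpy barrier. The forecaster reasoned that the transition state should sit centrally along the path, since the enthalpy change should be small.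

The calculation locates a transition state with a single imaginary frequency of 509i cm-1. Of the stretching of the two breaking bonds in the imaginary mode, C4-C3 makes up 65%.

Consider the carbon-carbon bond. The optimised structure takes it from C4-C3 at 1.53 Å at the reactant end of the path to C4-C3 at 1.79 Å at the transition state. The forecast of 2.25 Å for C4-C3 was 0.46 Å too long. The carbon-oxygen bond starts at C7-O2 at 1.45 Å at the reactant end of the path and reaches C7-O2 at 2.20 Å at the transition state. For this distance, the forecast of 2.05 Å for C7-O2 was 0.15 Å too short, which counts as a hit. The guess that the carbon-carbon bond would be stretched further than the carbon-oxygen bond does not hold.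

How far have the bonds come at this point? By bond order is meant the Wiberg bond order in the IAO basis, by charge the IAO charge, at B3LYP-D3(BJ)/def2-SVP. The bond order of C4-C3 at the transition state, 0.59, is larger than that of C7-O2, 0.27. Around the ring stand a bond order of 1.27 for C4-C9 at the transition state, a bond order of 1.42 for C1-C7 and a bond order of 1.46 for C9-C1. The departing unit has a bond order of 1.52 for O2-C3. C4-C3 has covered 37% of the way to its product bond order, and C7-O2 has covered 70% of the way to its product bond order. The two breaking bonds have made 54% of their change in bond order on average, with a synchronicity of 0.69 at the transition state. The blind forecast that the transition state would be central holds: this is a central transition state. Along the path C7-O2 changes before C4-C3, and the path has a single stage.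

The charges on the atoms of the breaking bonds come next. O2 carries a charge of -0.33 e on O2 at the reactant end of the path and then a charge of -0.43 e on O2 at the transition state. C3 carries a charge of 0.51 e on C3 at the reactant end of the path and then a charge of 0.53 e on C3 at the transition state. On the ring side, C7 has a charge of 0.08 e on C7 at the reactant end of the path and then a charge of 0.06 e on C7 at the transition state.

What remains is the energy of the step. The level is ωB97M-V/def2-TZVP//B3LYP-D3(BJ)/def2-SVP in the gas phase and the energies are given in enthalpy, unless something else is named; a barrier is counted from the minimum at the reactant end of the path. For the step as a whole the calculation has a reaction energy of -8.9 kcal/mol in enthalpy between the minima at the two ends of the path at ωB97M-V/def2-TZVP//B3LYP-D3(BJ)/def2-SVP in the gas phase. Two continuum media enter next. Going from the gas phase to the SMD (solvation model based on density) continuum model of acetonitrile at B3LYP-D3(BJ)/def2-SVP, in electronic energy, lowers the barrier, counted from the reactant at its lowest located minimum, by 1.5 kcal/mol. Going from the gas phase to the SMD (solvation model based on density) continuum model of toluene at B3LYP-D3(BJ)/def2-SVP, in electronic energy, moves the barrier, counted from the reactant at its lowest located minimum, by 0.6 kcal/mol, which counts as about the same. The height of the barrier itself remains. Keeping the structures of the saddle point and of the minima on both sides as B3LYP-D3(BJ)/def2-SVP gave them, the barrier in enthalpy above the minimum at the reactant end of the path in the gas phase is 29.5 kcal/mol at B3LYP-D3(BJ)/def2-SVP, 36.1 kcal/mol at M06-2X/6-311+G(d,p), 33.2 kcal/mol at PBE0-D3(BJ)/def2-TZVP, 33.7 kcal/mol at ωB97X-D/6-311+G(d,p) and 36.2 kcal/mol at ωB97M-V/def2-TZVP. The blind forecast of 30.0 kcal/mol for the barrier in enthalpy above the minimum at the reactant end of the path at ωB97M-V/def2-TZVP//B3LYP-D3(BJ)/def2-SVP in the gas phase was 6.2 kcal/mol too low.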